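Take the step as drawn, `Fc1c(F)c(F)c([C:8]([CH:2]=[C:9]=[O:7])=[O:1])c(F)c1F.FC(F)(F)[CH:6]=[O:3]>>Fc1c(F)c(F)c([C:8]2=[CH:2][C:9](=[O:7])[O:3][C@H:6](C(F)(F)F)[O:1]2)c(F)c1F`, and read off which groups sit on the reacting atoms. The step drawn here, read from left to right, is a [4+2] cycloaddition of an alpha-oxoketene with a carbonyl compound to a 1,3-dioxin-4-one.

What does C8 carry on the left? You find a pentafluorophenyl ring, a benzene ring with five fluorines, along with a double bond to the carbonyl oxygen O1 and a single bond to C2. And C2? It bears one hydrogen and links C8 to C9. C9 is the ketene carbon, with one double bond to C2 and another to O7. The partner is trifluoroacetaldehyde. What sits on its carbonyl carbon, C6? You see one hydrogen, a trifluoromethyl group and a double bond to O3.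

Now look at the right-hand side, where a single molecule holds every atom of both partners. Its new ring is six-membered, with four carbons and two oxygens. Go round it once: O1, C6, O3, C9, C2, C8, and back to O1.

Which bonds are new? O1-C6 forms, and C9-O3 forms. Which double bonds are gone? O1-C8 drops to a single bond, C6-O3 drops to a single bond, and C2-C9 drops to a single bond. C8-C2 rises to a double bond. What do the reacting atoms carry in the product? C6 bears O1, O3, a hydrogen and the trifluoromethyl group, and it is drawn as a stereocentre with one configuration. C9 bears O3, C2 and the carbonyl oxygen O7, which stands outside the ring.

The comparison is of electronic energies in the gas phase; one set of geometries, optimised at B3LYP-D3(BJ)/def2-SVP, serves both levels; reaction energies are differences between the separate, relaxed molecules of the two sides. This step's reaction energy reads -29.4 kcal/mol at B3LYP/def2-SVP and -35.6 kcal/mol at B3LYP-D3(BJ)/def2-SVP; that is a shift of -6.2 kcal/mol. Within the class, over 473 counted steps, the median shift is -6.1 kcal/mol and eight of ten fall between -7.6 kcal/mol and -4.3 kcal/mol; this step is among those counted and lies inside that span. For a further step in this class, the class's rule gives its reaction energy at B3LYP-D3(BJ)/def2-SVP as the one at B3LYP/def2-SVP less 6.1 kcal/mol, allowing 1.8 kcal/mol (how far the span above reaches from its median); it is the shift's spread that the margin measures: how near either level comes to the true value is another matter. On this step: -29.4 kcal/mol less 6.1 kcal/mol gives -35.5 kcal/mol; at B3LYP-D3(BJ)/def2-SVP the calculation gives -35.6 kcal/mol; the difference, 0.1 kcal/mol, is inside the margin.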